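The ethyl member: `CC[c:5]1o[cH:2][cH:3][cH:7]1.C/[CH:1]=[CH:4]/C=O>>CC[C@@:5]12O[C@@H:2]([CH:3]=[CH:7]1)[C@@H:1](C)[C@@H:4]2C=O`

The methoxy member: `CO[c:5]1o[cH:2][cH:3][cH:7]1.C/[CH:1]=[CH:4]/C=O>>CO[C@@:5]12O[C@@H:2]([CH:3]=[CH:7]1)[C@@H:1](C)[C@@H:4]2C=O`

The two reactions drawn here belong to one class: read from left to right, each is a Diels-Alder reaction.

Same in both members: the partner is crotonaldehyde, a four-carbon chain with its double bond C4-C1 drawn trans, a methyl group on C1 and a formyl group on C4. Same ring too: a furan, five atoms with one oxygen, running round as C5, the oxygen, C2, C3, C7. Its two ring double bonds are C5-C7 and C3-C2, and the ends of the diene are C5 and C2, both bonded to the ring oxygen. Two bonds form, C5-C4 and C2-C1, and no bond breaks. C4-C1 drops to a single bond, C5-C7 and C3-C2 each drop to a single bond, and C7-C3 rises to a double bond. The one change sits on C5: the ethyl member has an ethyl group there, bonded through carbon, and the methoxy member has a methoxy group, bonded through its oxygen. C5 is itself a reacting atom, one end of the new bond C5-C4. Each product is an oxygen-bridged bicycle: a six-membered carbon ring C5, C7, C3, C2, C1, C4, with the ring oxygen spanning C5 and C2, the double bond at C7-C3, methyl on C1, formyl on C4, and the varied group on bridgehead C5.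

The numbers compared are electronic energies in the gas phase; gaps of 1.0 kcal/mol or less are left uncalled; each structure is the one optimised at B3LYP-D3(BJ)/def2-SVP, whatever the level of its energy; both members' barriers are counted from the separated molecules.

The barriers at B3LYP-D3(BJ)/def2-SVP are 15.5 kcal/mol for the ethyl member and 10.4 kcal/mol for the methoxy member: the two lie 5.1 kcal/mol apart, and the methoxy member has the lower barrier.

At ωB97M-V/def2-TZVP, the ethyl member has a barrier of 20.2 kcal/mol and the methoxy member one of 16.6 kcal/mol; between the two lies a gap of 3.6 kcal/mol, the methoxy member being the lower.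

Between B3LYP-D3(BJ)/def2-SVP and ωB97M-V/def2-TZVP the two barriers move by +4.7 kcal/mol (the ethyl member) and +6.2 kcal/mol (the methoxy member); taken as the methoxy member's barrier less the ethyl member's, the gap is -5.1 kcal/mol at B3LYP-D3(BJ)/def2-SVP and -3.6 kcal/mol at ωB97M-V/def2-TZVP, a move of 1.5 kcal/mol.

Across 3,504 counted pairs of 3,747 reactions in this class, 6.8 kcal/mol is the median size of a barrier's move and 0.4 kcal/mol that of a gap's; eight of ten gaps move by 0.8 kcal/mol or less; among the 2,050 pairs with a called gap at B3LYP-D3(BJ)/def2-SVP the order is the same at ωB97M-V/def2-TZVP for 1,708, the other way round for 3 and too close to call for 339; the count takes in this pair too.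

Turning to a further pair of the class, the gap at ωB97M-V/def2-TZVP is estimated as the gap at B3LYP-D3(BJ)/def2-SVP, plus or minus 0.8 kcal/mol in eight cases of ten; the barriers themselves move at least twice as far: 6.8 kcal/mol in the median against 0.4 kcal/mol; the 0.8 kcal/mol comes from the spread of the gaps' moves and says nothing of the error of either level.

For this pair the gap's move is 1.5 kcal/mol: beyond the 0.8 kcal/mol that covers eight cases of ten; the methoxy member has the lower barrier at B3LYP-D3(BJ)/def2-SVP and at ωB97M-V/def2-TZVP alike: the order holds.

How often such an estimate holds was counted on some computed cases of the class; for further cases it may hold less often.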